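One drawing, and I work from it: `COC(=O)[C:5](C)=[N+:7]=[N-:9].C[C:1]#[C:4]c1cccnc1>>COC(=O)[C@:5]1(C)[N:7]=[N:9][C:1](C)=[C:4]1c1cccnc1`. The forecaster thought that the diazo unit would act as the three-atom part and the alkyne as the two-atom part. The step drawn here, read from left to right, is a 1,3-dipolar cycloaddition of a diazo compound to an alkyne. Partner A is `COC(=O)[C:5](C)=[N+:7]=[N-:9]`, which bears C5, N7 and N9, and partner B is `C[C:1]#[C:4]c1cccnc1`, which bears C1 and C4.

I read the drawing next. N7 sits between C5 and N9, and N9 is the terminal nitrogen. C5 carries a methyl and an ester group. C4 carries the pyridyl ring. C1 carries a methyl. Two bonds form, C5-C4 and N9-C1, and a five-membered ring closes. C5-N7 drops to a single bond. The triple bond C4-C1 is drawn double in the product. C5 ends with four single bonds.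

Now the height of the barrier. The forecaster reasoned that an internal alkyne would be a slower partner than a terminal one. It reasoned that the disubstituted diazo carbon would add a further cost. The forecaster expected a barrier above that of a simple diazo compound on a terminal alkyne.

Next, the position of the saddle point. The forecaster judged the ring closure strongly downhill, so it expected an early saddle point with both forming bonds still long.

Then the two contacts. The forecaster reasoned that the pyridyl ring on C4 could spread the charge or radical character building there. It expected C5-C4 to be the shorter contact. The forecaster judged N9 the less nucleophilic end, and it expected N9-C1 to be clearly the longer.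

I commit those expectations to paper and turn to the calculation. I need a convention before any energy: unless something else is named, barriers are counted from the separated molecules and given in electronic energy, in the gas phase, at ωB97M-V/def2-TZVP//B3LYP-D3(BJ)/def2-SVP. On the geometries optimised at B3LYP-D3(BJ)/def2-SVP, the saddle point's and those of the minima on both sides, the barrier in electronic energy above the separated molecules in the gas phase comes to 13.0 kcal/mol at B3LYP-D3(BJ)/def2-SVP, 21.1 kcal/mol at M06-2X/def2-TZVP, 18.7 kcal/mol at ωB97X-D/6-311+G(d,p), 16.9 kcal/mol at ωB97X-D/def2-SVP and 18.3 kcal/mol at ωB97M-V/def2-TZVP. The blind forecast of 22.0 kcal/mol for the barrier in electronic energy above the separated molecules at ωB97M-V/def2-TZVP//B3LYP-D3(BJ)/def2-SVP in the gas phase came out 3.7 kcal/mol too high.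

For the whole step I write down a -49.4 kcal/mol reaction energy at ωB97M-V/def2-TZVP//B3LYP-D3(BJ)/def2-SVP in the gas phase, in electronic energy, between the separate, relaxed molecules of the two sides.

What does a continuum do to the barrier? The barrier, counted from the separated molecules, rises by 2.4 kcal/mol on the way from the gas phase into the SMD (solvation model based on density) continuum model of acetonitrile, at B3LYP-D3(BJ)/def2-SVP, in electronic energy.

Where does the cost of the climb sit? The electronic distortion energy of partner A at B3LYP-D3(BJ)/def2-SVP in the gas phase, 22.1 kcal/mol, is larger than that of partner B, 13.0 kcal/mol. The contact between the two brings an electronic interaction energy of -22.0 kcal/mol between the two distorted partners at the transition state at B3LYP-D3(BJ)/def2-SVP in the gas phase.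

Now the saddle point itself. The optimised structure has a single imaginary frequency of 447i cm-1.

I take C5-C4 now. The calculation has C5-C4 measuring 2.31 Å at the transition state. The forecast of 2.25 Å for C5-C4 came out 0.06 Å too short, which counts as a hit.

Now the nitrogen-carbon contact. In the same structure I find N9-C1 measuring 2.12 Å. The forecast of 2.50 Å for N9-C1 came out 0.38 Å too long.

I need one more convention for the electrons: by bond order is meant the Wiberg bond order in the IAO basis, by charge the IAO charge, at B3LYP-D3(BJ)/def2-SVP. Partner A has given up 0.06 e of charge at the transition state, and partner B has taken up 0.06 e of charge at the transition state.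

How far have the new bonds come? C5-C4 has made 27% of its change in bond order at the transition state. N9-C1 has made 31% of its change in bond order. On average the two forming bonds stand at 29% of their change in bond order. The blind forecast that the transition state would be early holds: the transition state is early.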